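I start with what is drawn. One partner is `C[CH-:8]/[NH+:7]=[CH:3]/N`. C8 carries a methyl group, a hydrogen and a formal negative charge. Next to it stands N7, with a hydrogen and a formal positive charge. N7 is drawn with a double bond to C3, and C3 bears an amino group and a hydrogen. So three atoms in a row, C8, N7 and C3, make up the reacting part of this partner. The other partner is methane, `[CH4:5]`. It offers only carbon C5 and its hydrogens, one of which is H5.

Now the product, `C[CH:8]([NH:7][CH2:3]N)[CH3:5]`. C8 has picked up the methyl carbon C5, so the bond C8-C5 forms. C3 has picked up H5, so the bond C3-H5 forms. The bond C5-H5 of methane breaks. Both formal charges are gone in the product. I count the reacting atoms: C8, N7, C3, H5, C5. They form a ring of five atoms at the transition state.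

My questions are these. Where on the path does the transition state lie? How high is it? Which of the two new bonds has come further there? Do the bonds change in one go or in separate stages?

I fix the conventions, then I walk. For bonding, bond orders are Wiberg bond orders in the IAO basis and charges are IAO charges. For energies, the level is B3LYP-D3(BJ)/def2-SVP in the gas phase and the energies are given in electronic energy, unless something else is named; a barrier is counted from the complex of the two partners.

I go to the top of the path and look at methane's hydrogen, which sits between C5 and C3. There, 35% into the stretch of the path in which the bonds change, the electronic energy at B3LYP-D3(BJ)/def2-SVP in the gas phase stands at 35.7 kcal/mol above the complex of the two partners; C8-C5 is 2.54 Å long (bond order 0.34), C3-H5 is 1.36 Å long (0.51), C5-H5 is 1.47 Å long (0.45). This is the saddle point itself: the transition state lies at 35% of the stretch of the path in which the bonds change. On how it is placed, judged by how far the bond changes have come, the transition state is central.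

Now the two new bonds against each other. In the calculation, at the transition state, C3-H5 is further along than C8-C5.

The height next. The climb comes out as a 35.7 kcal/mol barrier in electronic energy above the complex of the two partners at B3LYP-D3(BJ)/def2-SVP in the gas phase. On the same geometry, a second method yields a 37.2 kcal/mol barrier in electronic energy above the complex of the two partners at ωB97M-V/def2-TZVP//B3LYP-D3(BJ)/def2-SVP in the gas phase.

The question of stages is still open. Here the computed path is clear: along the path the bonds change in one stage.

I move on to the product end. What I want to see there is where the methyl carbon C5 stands relative to C8, and what remains between C5 and H5. Close to the end, 95% into the stretch of the path in which the bonds change, the electronic energy at B3LYP-D3(BJ)/def2-SVP in the gas phase stands at 5.6 kcal/mol below the complex of the two partners; C8-C5 is 2.00 Å long (bond order 0.86), C3-H5 is 1.09 Å long (0.91), C5-H5 is 2.10 Å long (0.02).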